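How close does a forecast made from the drawn structures alone come to the calculated barrier and transition state of this step?

Begin with what the forecaster could see: the drawing of the step, `COC(=O)C[N+:5](=[CH2:8])[O-:7].CO/[CH:1]=[CH:4]/C>>COC(=O)C[N:5]1[CH2:8][C@H:4](C)[C@@H:1](OC)[O:7]1`, and the bonds that change in it. No number of the calculation reached it, so everything it had to say came from reading the drawing, and we should read that drawing with the same eyes.

As drawn, from left to right, this step is a 1,3-dipolar cycloaddition of a nitrone to an alkene.

Partner A is `[CH2:8]=[N+:5]([O-:7])CC(=O)OC`, which bears N5, O7 and C8, and partner B is `C/[CH:4]=[CH:1]/OC`, which bears C1 and C4.

Look at the atoms one at a time. N5 carries the formal positive charge and O7 the formal negative one. C8 is a methylene end, joined to N5 by a double bond, and N5 also bears the short chain that ends in the ester group. On the other partner, C1 bears the methoxy group and C4 bears the methyl group, and these two carbons share a double bond. Two bonds form, C8-C4 and O7-C1. C8-N5 drops to a single bond, and C4-C1 drops to a single bond. The product is a five-membered ring of N5, C8, C4, C1 and O7.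

Now follow the forecaster's reasoning. The forecaster reasoned that the methoxy group on C1 would push density onto C4, which would make C4 the nucleophilic end of the alkene. It thought that C8, next to the positive nitrogen, would be the electrophilic end of the dipole. The forecaster expected the interaction between these two carbons to dominate, so C8-C4 should be the tighter contact at the transition state, while O7-C1 should stay clearly looser. The forecaster judged that the unsubstituted C8 and the alkoxy group on the alkene should keep the barrier down. It reasoned that the step should be strongly exothermic since two pi bonds would give way to two new single bonds. From that the forecaster concluded that the transition state should lie early.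

Now open the calculation. The path has a single stage. The reacting atoms at the transition state form a ring of five atoms, and this is the exo transition state. Its saddle point has a single imaginary frequency of 391i cm-1.

Take the carbon-carbon contact. The optimised structure has C8-C4 at 2.13 Å at the transition state. The forecast of 2.12 Å for C8-C4 turned out 0.01 Å too short, which counts as a hit. For comparison, the finished ring has C8-C4 at 1.55 Å at the product end of the path.

Turn to the carbon-oxygen contact. The same saddle point has O7-C1 at 2.25 Å at the transition state. The forecast of 2.40 Å for O7-C1 turned out 0.15 Å too long, which counts as a hit. The finished ring has O7-C1 at 1.42 Å at the product end of the path.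

How high is the climb to that structure? Unless something else is named, barriers are counted from the complex of the two partners and given in electronic energy, in the gas phase, at PBE0-D3(BJ)/def2-TZVP//B3LYP-D3(BJ)/def2-SVP. The calculation arrives at a 12.2 kcal/mol barrier above the complex of the two partners, in electronic energy at PBE0-D3(BJ)/def2-TZVP//B3LYP-D3(BJ)/def2-SVP in the gas phase. The blind forecast of 13.0 kcal/mol for the barrier in electronic energy above the complex of the two partners at PBE0-D3(BJ)/def2-TZVP//B3LYP-D3(BJ)/def2-SVP in the gas phase turned out 0.8 kcal/mol too high, which counts as a hit.

What goes into that climb? Each partner has to bend out of its own relaxed shape, and the electronic distortion energy of partner A at B3LYP-D3(BJ)/def2-SVP in the gas phase, 15.6 kcal/mol, is larger than that of partner B, 10.3 kcal/mol. Against that cost stands an electronic interaction energy of -24.1 kcal/mol between the two distorted partners at the transition state at B3LYP-D3(BJ)/def2-SVP in the gas phase. Over the whole path, the calculation comes to a reaction energy that comes to -35.4 kcal/mol between the minima at the two ends of the path, in electronic energy at PBE0-D3(BJ)/def2-TZVP//B3LYP-D3(BJ)/def2-SVP in the gas phase.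

The frontier orbitals of the two partners come next. Here the gap from the HOMO of partner B to the LUMO of partner A at B3LYP-D3(BJ)/def2-SVP, 4.9 eV, is smaller than the gap from the HOMO of partner A to the LUMO of partner B at B3LYP-D3(BJ)/def2-SVP, 7.2 eV.

What remains is how far the electrons and the bonds have moved at the saddle point. Bond orders are Wiberg bond orders in the IAO basis and charges are IAO charges, at B3LYP-D3(BJ)/def2-SVP. Across the two partners, partner B has given up 0.10 e of charge at the transition state, and partner A has taken up 0.10 e of charge at the transition state.

The two new contacts show C8-C4 with a bond order of 0.41 at the transition state and O7-C1 with a bond order of 0.27. Inside the partners, the same structure has C8-N5 with a bond order of 1.36, C4-C1 with a bond order of 1.46 and N5-O7 with a bond order of 1.18.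

Measured as progress, C8-C4 stands at 41% of its change in bond order, and O7-C1 stands at 28% of its change in bond order. On average the two forming bonds stand at 34% of their change in bond order, with a synchronicity of 0.81 at the transition state. The blind forecast that the transition state would be early holds: this is an early transition state. Endo and exo go by the alkene's methyl group here, and not by its ether group.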